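Which bonds change in the step `C([C@@H]([C@H]1[C@@H](C2C(C[C@@H](C=2C)OC)=O)OC(=O)[C:8]1=[CH2:6])O)C(=O)C.F[C:5](F)F>>F[C:5](F)([CH2:6][C:8]1[C@@H]([C@H](CC(C)=O)O)[C@@H](C2=C([C@H](CC2=O)OC)C)OC1=O)F`, what does its transition state look like, and how high is its barrier?

C6-C5 forms, joining C5 of the trifluoromethyl radical to C6 of the substrate, and C6-C8 falls to a single bond. No bond breaks. As drawn, the step is an attack of a carbon radical at the unsubstituted end of an alkene that bears a carbonyl group.

C6 is the methylene carbon, with two hydrogens and a double bond to C8. C8 is a member of a five-membered ring that holds an ester group. Its ring neighbours are the carbonyl carbon of that ester and a ring carbon that bears a side chain with a hydroxy group. C5 carries three fluorine atoms and the unpaired electron. In the product, C6 is bonded to both C5 and C8, and the unpaired electron sits on C8, next to the carbonyl carbon of the ring.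

How close are C5 and C6 in the transition state, and how long is C6-C8 there compared with the substrate? The optimised transition state has C6-C5 at 2.45 Å in the transition state and C6-C8 at 1.34 Å at the transition state. Beside these, the substrate has C6-C8 measuring 1.32 Å at the start of the path. The product has C6-C8 of length 1.48 Å at the product end of the path and C6-C5 at 1.52 Å at the end of the path.

What is the barrier, and what energy separates the two sides of the step? The origin of both energies and geometries is a neural network potential, OrbMol v2. Turning to energies, the zero is the partners' complex, in gas-phase electronic energy. The step comes out with a barrier that comes to 1.9 kcal/mol. For the overall change, the computation yields a reaction energy that comes to -41.1 kcal/mol between the two end minima. One arrangement and conformer of the partners was followed, and a lower one is not ruled out. The potential aims to copy ωB97M-V/def2-TZVPD.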